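Student: In `C=[C:2](N[C:1](N)=[C:5](C)C)[NH2:7]>>C=[C:2]1N[C:1]1(N)[C:5](C)(C)[NH2:7]`, where along the path do the bonds change, and how high is the climb?

Let us start with what the drawn structures show. The reactant `C=[C:2]([NH2:7])N[C:1](N)=[C:5](C)C` is an open chain. C2 carries a terminal methylene group through a double bond, the amino group N7, and the bridging nitrogen that links it to C1. C1 carries a second amino group and is doubly bonded to C5, and C5 bears two methyl groups. In the product `C=[C:2]1N[C:1]1(N)[C:5](C)(C)[NH2:7]` a ring of three atoms has closed, made of C1, C2 and the bridging nitrogen, and the methylene group stays on C2 outside that ring. Here C1-C2 forms. The amino group moves across as well: C2-N7 breaks and C5-N7 forms. C1-C5 drops to a single bond. The reacting atoms C1, C2, N7 and C5 make up a ring of four atoms at the transition state.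

A forecaster who saw only the structures worked through this beforehand. The forecaster reasoned that the C1-C5 unit would push into C2, so that the closure of C1-C2 should come before the loosening of C2-N7. It thought that the amino group could reach C5 only once it had essentially left C2, so the path should run in two stages through one transition state. The forecaster judged the small ring and the lost conjugation to be costly, and it expected a transition state that would sit late on the path. The forecaster concluded that the barrier should be very high, since the leaving group was thought to be poor and its journey long.

Now to the calculation, with two conventions fixed at the outset. Throughout, energies are given in electronic energy at B3LYP-D3(BJ)/def2-SVP in the gas phase, unless something else is named, and a barrier is counted from the minimum at the reactant end of the path. Also, bond orders are Wiberg bond orders in the IAO basis and charges are IAO charges.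

Look at the start of the stretch, and there at the two distances that have to close and at the bond that holds N7 on C2. In the calculation, 3% into the stretch of the path in which the bonds change, the electronic energy at B3LYP-D3(BJ)/def2-SVP in the gas phase stands at 45.7 kcal/mol above the minimum at the reactant end of the path; C1-C2 is 2.12 Å long (bond order 0.05), C5-N7 is 2.33 Å long (0.05), C2-N7 is 1.43 Å long (1.04).

The next place to look is the top of the profile, with the same three bonds in view. There, 48% into that stretch the energy stands at 89.6 kcal/mol; C1-C2 is 1.67 Å long (bond order 0.57), C5-N7 is 1.75 Å long (0.65), C2-N7 is 1.51 Å long (0.86). That is the saddle point itself: the transition state lies at 48% of the stretch of the path in which the bonds change. On its position, the blind forecast that the transition state would be late does not hold: judged by how far the bond changes have come, the transition state is central.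

What about the sequence of the three bond changes? For the two new bonds, along the path C5-N7 and C1-C2 change together. For the ring closure against the departure of the amino group, the blind forecast that C1-C2 would change before C2-N7 along the path holds: along the path C1-C2 changes before C2-N7. The capture of N7 at C5 has its own answer: along the path C5-N7 changes before C2-N7. So the forecaster's guess that the amino group could reach C5 only once it had essentially left C2 does not hold. The blind forecast that the path would run in two stages does not hold: the path runs in one stage.

That leaves the height. The path's top corresponds to a barrier in electronic energy above the minimum at the reactant end of the path at B3LYP-D3(BJ)/def2-SVP in the gas phase that comes to 89.6 kcal/mol. A single-point energy on the same geometries yields a barrier in electronic energy above the minimum at the reactant end of the path at ωB97M-V/def2-TZVP//B3LYP-D3(BJ)/def2-SVP in the gas phase that comes to 85.8 kcal/mol. Concerning the height, the blind forecast of 60.0 kcal/mol for the barrier in electronic energy above the minimum at the reactant end of the path at B3LYP-D3(BJ)/def2-SVP in the gas phase came out 29.6 kcal/mol too low.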